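The part that moves is the saturated nitrogen ring of this molecule, while the large groups at its edge ride along: `C1(C)([C@H](c2c(c(c(C)c(C)c2O1)OCc1ccccc1)C)[CH2:2][N:5]1[CH2:3][CH2:6][CH2:4][C@@H:1]([O:7]c2ccc(/C=C3/C(NC(S3)=O)=O)cc2)[CH2:8]1)C` Read from N5, the ring runs through C3-C6-C4-C1-C8 and returns to N5. N5 carries the methylene C2, which leads to a dihydrobenzofuran bicycle bearing methyl groups and a benzyloxy group. C1 carries O7, which leads to a benzene ring and on, through a carbon-carbon double bond, to a thiazolidinedione. What happens here is a piperidine ring leaving its chair. In the chair, O7 on C1 is equatorial and C2 on N5 is equatorial. Behind both geometries and energies stands the neural network potential OrbMol v2.

The forecaster began from the familiar cost of taking a saturated ring of this kind from chair to twist-boat, through a region where several torsions are eclipsed at once. Putting N5 in place of a carbon was taken to soften that path a little, as the pyramid at nitrogen flexes easily and torsional strain around it is lower. With both substituents starting equatorial, the forecaster saw nothing to be released on leaving the chair, and in the twist-boat O7 and the C2 arm were judged likely to take pseudo-equatorial positions at little extra cost. Nitrogen was also thought able to relax or partly invert to keep C2 clear of the ring. The crowded bicycle on the C2 arm was expected to rotate out of trouble, and the aryloxy group and the long-range contact between the aromatic ends were credited with only minor adjustments. From these reasons the forecaster committed to a barrier a little under the carbocyclic value and an end state holding moderate strain.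

The calculation then followed the ring along this path. The ring starts as a chair and finishes as a twist-boat. At the transition state the total pucker of the ring comes to 0.60 Å; it is 0.59 Å in the chair and 0.80 Å in the twist-boat. The total of the bond angles around N5 reads 336° at the transition state, against about 335° in the chair and about 340° in the twist-boat. Energies are gas-phase electronic energy, measured from the first minimum. The path passes through a saddle point 9.0 kcal/mol above the start. The path was traced from one starting conformer. The guess for the barrier, 10.0 kcal/mol, proved 1.0 kcal/mol too high. The second minimum sits 4.4 kcal/mol above the first. On end minus start the forecaster named 5.5 kcal/mol, which is 1.1 kcal/mol too high. The potential mimics ωB97M-V/def2-TZVPD. That second well is held by a return barrier of 4.6 kcal/mol. This is the first leg of a ring inversion; the way on to the other chair was not computed.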